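`N#CC[NH:4][CH:6]=O`

H6-H4 has to be made, and C6-H6 and N4-H4 have to be broken, in `N#CC[NH:4][CH:6]=O>>[H][H].N#CC[N:4]=[C:6]=O`. By its class are meant the steps of two public data sets, computed anew, that share its pattern of bonds formed, broken and changed in order between the same elements.

What is the starting molecule? It is a single neutral molecule, `N#CC[NH:4][CH:6]=O`, a formamide whose nitrogen N4 carries a cyanomethyl group. Read along the chain from the left, it runs from the cyano group to a methylene carbon, then to N4, then to C6, the formyl carbon.

What sits at each reacting atom? N4 bears three partners: the methylene carbon, H4 and C6. C6 also bears three: N4, H6 and a doubly bonded oxygen. The two hydrogens thus stand on neighbouring atoms, and the link between those atoms is the single bond C6-N4 as drawn.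

What takes no part in the change? The cyano group, its methylene carbon and the carbon-oxygen double bond at C6 stay as drawn on both sides of the arrow.

What happens to the bonds at the reacting atoms? H6 and H4 leave C6 and N4, and H6-H4 forms. Between the two atoms they leave, C6-N4 rises to a double bond. Two bonds break and one forms in the same step, and the bond between C6 and N4 counts in neither figure.

What shape do the reacting atoms take on the way? At the saddle point, N4, C6, H6 and H4 form a ring of four atoms.

What stands at the product end? There are two molecules: dihydrogen, `[H][H]`, and the isocyanate `N#CC[N:4]=[C:6]=O`, in which C6 now bears two double bonds and N4 bears no hydrogen.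

On geometries from B3LYP-D3(BJ)/def2-SVP throughout: electronic energies in the gas phase, with barriers from the minimum at the reactant end of the path. 86.6 kcal/mol at M06-2X/def2-TZVP, 85.1 kcal/mol at ωB97M-V/def2-TZVP: this step's barrier moves by -1.5 kcal/mol between the two. For that change the class's median is -1.1 kcal/mol over 52 steps computed alike; eight of ten lie between -1.6 kcal/mol and -0.6 kcal/mol; this step lies inside that span. What to allow for on a next step of this class computed alike: 0.5 kcal/mol around the barrier at M06-2X/def2-TZVP with the class's median added, as in eight of ten or more of these steps. For this step the sum is 85.5 kcal/mol and the barrier at ωB97M-V/def2-TZVP 85.1 kcal/mol: 0.4 kcal/mol apart, within the allowance; with nothing added the two barriers lie 1.5 kcal/mol apart; this step is itself among the 52 steps counted.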